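Start with the ring of six atoms in which the bonds change, and read it off the reaction as drawn: `O=[N+]([O-])/[CH:7]=[CH:4]/[CH:6]=[CH2:9].C/[N:5]=[CH:1]/C1CCC1>>C[N:5]1[C@@H:7]([N+](=O)[O-])[CH:4]=[CH:6][CH2:9][C@@H:1]1C1CCC1`. Walk round that ring with me. C7, C4, C6 and C9 are the four carbons of the nitro compound, with the nitro group on C7 and a methylene end at C9. N5 and C1 are the two atoms of the imine, with a methyl group on N5 and the cyclobutyl group on C1. What must happen? C9-C1 forms and C7-N5 forms, and these are the two new bonds. C1-N5 drops to a single bond. C4-C7 and C9-C6 each drop to a single bond, and C6-C4 rises to a double bond. As drawn, from left to right, this step is a hetero-Diels-Alder reaction of a diene with a heterodienophile. The transition state here is exo, with cyclobutyl as the reference group.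

Now ask what you mean when you say "the barrier" of this one saddle point. Which kind of energy do you quote? From which zero do you count? Fix the terms before any energy: what follows is electronic energy at ωB97M-V/def2-TZVP on geometries from B3LYP-D3(BJ)/def2-SVP in the gas phase, with each barrier counted from the separated molecules, wherever nothing else is named. On those terms, the calculation places the saddle point at a barrier of 21.6 kcal/mol at ωB97M-V/def2-TZVP//B3LYP-D3(BJ)/def2-SVP in the gas phase, in electronic energy, above the separated molecules.

Now walk up the ladder of energies. With vibrations at their zero point, you have a barrier of 23.5 kcal/mol at ωB97M-V/def2-TZVP//B3LYP-D3(BJ)/def2-SVP in the gas phase, in electronic energy with zero-point energy, above the separated molecules. What comes next? The enthalpy of activation is the enthalpy of the saddle point minus the enthalpy of the starting point of the count. For this step you read a barrier of 22.6 kcal/mol at ωB97M-V/def2-TZVP//B3LYP-D3(BJ)/def2-SVP in the gas phase, in enthalpy, above the separated molecules. One rung on, the saddle point stands at a barrier of 37.5 kcal/mol at ωB97M-V/def2-TZVP//B3LYP-D3(BJ)/def2-SVP in the gas phase, in free energy (harmonic, 1 atm), above the separated molecules. What about the low modes? Treated after Grimme, they give a barrier of 38.0 kcal/mol at ωB97M-V/def2-TZVP//B3LYP-D3(BJ)/def2-SVP in the gas phase, in free energy (low modes after Grimme, 1 atm), above the separated molecules. And the standard state? For the harmonic treatment, you now have a barrier of 35.6 kcal/mol at ωB97M-V/def2-TZVP//B3LYP-D3(BJ)/def2-SVP in the gas phase, in free energy (harmonic, 1 M), above the separated molecules. With the Grimme treatment, the entry is a barrier of 36.2 kcal/mol at ωB97M-V/def2-TZVP//B3LYP-D3(BJ)/def2-SVP in the gas phase, in free energy (low modes after Grimme, 1 M), above the separated molecules.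

Every value up to here starts from the separated molecules. Is that the one place to start? The two partners also form a complex, and you can count from there. Take that complex as your zero, and the calculation has a barrier of 24.3 kcal/mol at ωB97M-V/def2-TZVP//B3LYP-D3(BJ)/def2-SVP in the gas phase, in electronic energy, above the complex of the two partners. Keep that zero and go over to the Grimme treatment, and you find a barrier of 27.8 kcal/mol at ωB97M-V/def2-TZVP//B3LYP-D3(BJ)/def2-SVP in the gas phase, in free energy (low modes after Grimme, 1 atm), above the complex of the two partners.

How far apart do the two zeros lie? Counted from the complex of the two partners the barrier in electronic energy at B3LYP-D3(BJ)/def2-SVP in the gas phase is 4.3 kcal/mol higher than counted from the separated molecules. One caution: in a basis of this size each partner borrows the other's basis functions once the two are close, which lowers the complex and the transition state by a few kcal/mol against the separated molecules (basis-set superposition).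

And where does the step lead? The step has a reaction energy of -25.1 kcal/mol at B3LYP-D3(BJ)/def2-SVP in the gas phase, in electronic energy, between the minima at the two ends of the path. It also has a reaction energy of -28.8 kcal/mol at ωB97M-V/def2-TZVP//B3LYP-D3(BJ)/def2-SVP in the gas phase, in electronic energy, between the minima at the two ends of the path.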